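The bonds at stake in `[H]/N=C(\C)[NH:8][O:2][CH3:7]>>[H]/N=C(\C)[N@@H+:8]([O-:2])[CH3:7]` are C7-N8, which forms, and C7-O2, which breaks. In this step a carbon-nitrogen bond forms and a carbon-oxygen bond breaks; the steps of its class, steps that start from one molecule, taken from two public data sets and computed anew, all share this pattern of bonds between the same elements. Of a structure only the changing bonds, and which of them have an atom in common, decide on membership; 10 non-hydrogen atoms is the largest member's size. The reactant is an open-chain amidine and carries no formal charges. Its central carbon bears a methyl group, a doubly bonded imine nitrogen with one hydrogen, and the singly bonded amino nitrogen N8. N8 carries one hydrogen and is joined to O2, and O2 is joined to the methyl carbon C7, which gives a methoxy group on N8. The two changing bonds share C7, the atom handed from O2 to N8. O2 and N8 are neighbours in the reactant, so the methyl group travels between two directly bonded atoms. In the product, the new bond C7-N8 gives N8 four substituents: the amidine carbon, O2, the methyl carbon C7 and its hydrogen. N8 now bears a formal positive charge and is a stereocentre as drawn. O2, bonded to N8 alone, bears a formal negative charge. The two formal charges sit on adjacent atoms and the product is neutral overall. Electronic energies in the gas phase, barriers from the minimum at the reactant end of the path; both levels on geometries from B3LYP-D3(BJ)/def2-SVP. At M06-2X/def2-TZVP this step's barrier is 78.5 kcal/mol, at ωB97M-V/def2-TZVP 76.2 kcal/mol: a move by -2.3 kcal/mol. In its class, 120 steps computed alike, the same change comes to -2.3 kcal/mol in the median and to between -3.1 kcal/mol and -0.2 kcal/mol in eight of ten: this step lies inside that span. For a next step of this class computed alike, add the class's median to its barrier at M06-2X/def2-TZVP and allow 2.1 kcal/mol either way for the barrier at ωB97M-V/def2-TZVP: of the steps counted, eight of ten or more bear that out. With nothing added this step's barriers at M06-2X/def2-TZVP and at ωB97M-V/def2-TZVP lie 2.3 kcal/mol apart; once the median is added the distance is 0.0 kcal/mol (the sum: 76.2 kcal/mol): within the allowance. This step is one of the 120 steps counted.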